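I start with what is drawn. The diene partner is `CO[c:4]1[cH:9][cH:2]o[cH:3]1`, a five-membered ring with one ring oxygen. C2 and C3 are the two carbons next to that oxygen. C4 carries the methoxy group and sits next to C3. C9 carries only hydrogen and sits next to C2. The other partner is `C[N:5]=[O:7]`, with a methyl group on N5 and a double bond to O7.

Two bonds form: C3-N5 forms and C2-O7 forms. The reacting atoms make a ring of six atoms at the transition state, endo. The product is `CO[C:4]1=[CH:9][C@H:2]2O[C@@H:3]1[N:5](C)[O:7]2`, with the old ring oxygen as a bridge between C2 and C3.

Now the expectation from the structures alone. The forecaster reasoned that giving up the delocalization of the five-membered ring would cost energy. It reasoned that this cost should slow the step and should trim the driving force. The forecaster argued that the nitroso group should be a very reactive partner. It reasoned that the two new single bonds would be strong and that the double bond given up would be weak. The forecaster thought that the methoxy group would take something off the barrier and would stabilize the double bond left in the product.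

I need a convention: energies are given in electronic energy at ωB97M-V/def2-TZVP//B3LYP-D3(BJ)/def2-SVP in the gas phase, unless something else is named, and a barrier is counted from the separated molecules. For the climb the calculation gives a 15.7 kcal/mol barrier in electronic energy above the separated molecules at ωB97M-V/def2-TZVP//B3LYP-D3(BJ)/def2-SVP in the gas phase. On the height: the blind forecast of 14.0 kcal/mol for the barrier in electronic energy above the separated molecules at ωB97M-V/def2-TZVP//B3LYP-D3(BJ)/def2-SVP in the gas phase lies 1.7 kcal/mol under the calculated value and counts as a hit. The two sides of the equation differ by a reaction energy in electronic energy between the separate, relaxed molecules of the two sides at ωB97M-V/def2-TZVP//B3LYP-D3(BJ)/def2-SVP in the gas phase that comes to -12.7 kcal/mol. The blind forecast of -11.0 kcal/mol for the reaction energy in electronic energy between the separate, relaxed molecules of the two sides at ωB97M-V/def2-TZVP//B3LYP-D3(BJ)/def2-SVP in the gas phase lies 1.7 kcal/mol over the calculated value and counts as a hit.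

Next I change the kind of energy, step by step. With zero-point energy I get an 18.0 kcal/mol barrier in electronic energy with zero-point energy above the separated molecules at ωB97M-V/def2-TZVP//B3LYP-D3(BJ)/def2-SVP in the gas phase. The enthalpy version is a 16.9 kcal/mol barrier in enthalpy above the separated molecules at ωB97M-V/def2-TZVP//B3LYP-D3(BJ)/def2-SVP in the gas phase. Then comes a 31.1 kcal/mol barrier in free energy (harmonic, 1 atm) above the separated molecules at ωB97M-V/def2-TZVP//B3LYP-D3(BJ)/def2-SVP in the gas phase. Treating the low modes differently leaves a 31.2 kcal/mol barrier in free energy (low modes after Grimme, 1 atm) above the separated molecules at ωB97M-V/def2-TZVP//B3LYP-D3(BJ)/def2-SVP in the gas phase. The standard state of a free energy for dissolved species is a fixed reference concentration of one mole per litre for every species, in place of a reference pressure. In that state the same saddle point stands as a 29.3 kcal/mol barrier in free energy (low modes after Grimme, 1 M) above the separated molecules at ωB97M-V/def2-TZVP//B3LYP-D3(BJ)/def2-SVP in the gas phase.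

Last, I move the zero. The two partners can form a complex, and from there I find an 18.0 kcal/mol barrier in electronic energy above the complex of the two partners at ωB97M-V/def2-TZVP//B3LYP-D3(BJ)/def2-SVP in the gas phase.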